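What is the barrier of the step `C[C@]1(c2ccccc2)C[N@+:3]([CH2:6][CH:4]=[CH2:9])([O-:8])C[C@H]1c1ccc(C(O)(C(F)(F)F)C(F)(F)F)cc1>>C(C(F)(F)F)(c1ccc([C@@H]2C[N:3]([O:8][CH2:9][CH:4]=[CH2:6])C[C@]2(C)c2ccccc2)cc1)(C(F)(F)F)O`, and how long are the breaking and forming bonds at its transition state?

The forecaster reasoned at first sight of the structures that the nitrogen-oxygen dipole would be especially costly in the gas phase. In kind, the step is a [2,3]-sigmatropic shift of an N-allyl amine oxide. In the reactant N3 is a ring nitrogen with a formal positive charge, O8 bears the formal negative charge, and the allyl chain is joined to N3 through C6, with the double bond between C4 and C9. In the product O8 is bonded to N3 and C9, both formal charges are gone, and the double bond lies between C4 and C6. So C9-O8 forms and C6-N3 breaks, while C4-C6 becomes a double bond and C9-C4 becomes a single bond.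

The forecaster concluded that the step should remove the charge separation and that the reactant should lie high in energy. The forecaster judged the bond from the quaternary nitrogen to the allylic carbon a good leaving bond. It reasoned that the oxide oxygen would be a strong nucleophile. Both features should ease the barrier, and the high reactant energy should do so too. The forecaster pictured an early transition state. It reasoned that the forming bond C9-O8 would have only partial bonding to oxygen there. The forecaster expected the weak cationic bond C6-N3 to be clearly stretched.

Numbers mean gas-phase electronic energy, counted from the path's first minimum. Structures and energies were taken from a neural network potential, OrbMol v2. The step as a whole comes with a -8.9 kcal/mol reaction energy, from start to end of the path. The computation finds a barrier of 25.0 kcal/mol. The blind guess of 16.0 kcal/mol for the barrier proved 9.0 kcal/mol too low. One starting conformer lies behind the barrier.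

GFN2-xTB supplied the bond orders, of Wiberg's kind. Now the bond that breaks. The reactant has C6-N3 of length 1.50 Å at the reactant end of the path, and the saddle point shows a C6-N3 separation of 1.97 Å in the transition structure. The guess of 2.00 Å for C6-N3 proved 0.03 Å too long. The same saddle point carries a C6-N3 bond order of 0.37. Within the allyl unit the optimised structure shows a C4-C6 bond order of 1.48 and a C9-C4 bond order of 1.40.

On the oxygen side, the product has C9-O8 measuring 1.42 Å at the product end. The saddle point pairs a C9-O8 bond order of 0.47 at the transition state with C9-O8 at 1.90 Å at the transition state. The forecast of 2.12 Å for C9-O8 turned out 0.22 Å too long. The bond orders put the transition state later than the early one that the forecaster pictured. The potential imitates ωB97M-V with def2-TZVPD. The energy of the saddle point was lowered by three tenths of a kcal/mol, a shift fitted to DFT on like steps.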